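Question: for `C[S:5]Cc1ccoc1.C#C[CH2:9][Br:3]>>C#C[CH2:9][S@+:5](C)Cc1ccoc1.[Br-:3]`, follow the path from the reactant end to the product end, and state where the transition state lies and how high the barrier is.

The bonds to make and break are these: S5-C9 forms and C9-Br3 breaks. Both meet at C9. The step drawn here, read from left to right, is a bimolecular alkylation of a sulfide by an alkyl halide to a sulfonium salt.

On the left, S5 has two carbon neighbours, a methyl group and a methylene group. That methylene group bears a five-membered ring with one oxygen atom. The chain holding C9 has three carbons and ends in the alkyne. C9 has three kinds of neighbour there: the alkyne carbon, two hydrogens and Br3. On the right, S5 has three carbon neighbours, C9 among them, and a formal positive charge, while Br3 stands alone as bromide with a formal negative charge. Both partners on the left are neutral; the right side holds a cation and an anion. The alkyne, the methyl group and the ring are drawn alike on both sides, and none of their bonds is among those that change.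

What the structures leave open is asked along the path, one question at a time. The path runs in one stage. What follows is electronic energy at B3LYP-D3(BJ)/ma-def2-SVP (with p functions on hydrogen) in a conductor-like polarizable continuum model of acetonitrile wherever nothing else is named, with each barrier counted from the complex of the two partners; the geometries were optimised in that medium too. Charges are IAO charges and bond orders are Wiberg bond orders in the IAO basis.

On the climb, the atoms to watch are S5, C9 and Br3. 25% into the stretch of the path in which the bonds change, the electronic energy at B3LYP-D3(BJ)/ma-def2-SVP (with p functions on hydrogen) in a conductor-like polarizable continuum model of acetonitrile stands at 8.1 kcal/mol above the complex of the two partners; S5-C9 is 2.81 Å long (bond order 0.14), C9-Br3 is 2.34 Å long (0.66).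

Where does the transition state lie? The transition state comes at 48% of the stretch of the path in which the bonds change.

How far have the two bonds changed there? The two forming and breaking bonds have made 47% of their change in bond order at the transition state, on average: by that measure (under 40% early, over 60% late) it is central; where it lies on the way, in per cent of the stretch, is another measure.

How high is the barrier? The calculation gives a barrier in electronic energy above the complex of the two partners at B3LYP-D3(BJ)/ma-def2-SVP (with p functions on hydrogen) in a conductor-like polarizable continuum model of acetonitrile that comes to 11.0 kcal/mol. A second calculation gives a barrier in electronic energy above the complex of the two partners at ωB97M-V/def2-TZVP//B3LYP-D3(BJ)/ma-def2-SVP (with p functions on hydrogen) in a conductor-like polarizable continuum model of acetonitrile that comes to 19.5 kcal/mol.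

On the descent, S5-C9 and C9-Br3 are the bonds to look at. 96% into the stretch of the path in which the bonds change, the electronic energy at B3LYP-D3(BJ)/ma-def2-SVP (with p functions on hydrogen) in a conductor-like polarizable continuum model of acetonitrile stands at 1.1 kcal/mol below the complex of the two partners; S5-C9 is 2.01 Å long (bond order 0.83), C9-Br3 is 3.06 Å long (0.05). At 96% of that stretch the path is not yet at its end: the energy there lies 8.8 kcal/mol above the minimum at the product end of the path. The step comes out with a -9.9 kcal/mol reaction energy in electronic energy between the minima at the two ends of the path at B3LYP-D3(BJ)/ma-def2-SVP (with p functions on hydrogen) in a conductor-like polarizable continuum model of acetonitrile.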